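The starting material `N#C[C@H]1CN1` is a three-membered ring of two carbons and one nitrogen. One ring carbon carries a cyano group and a single hydrogen; the other is a plain methylene; the nitrogen has one hydrogen of its own. With labels it reads `N#C[C@H:2]1C[NH:8]1`: C2 is the carbon with the cyano group, H2 is the hydrogen on it, and N8 is the ring nitrogen directly bonded to C2.

The product is `N#C[C-:2]1C[NH2+:8]1`. The ring is still there and so is the cyano group. What has moved is H2. C2-H2 breaks and N8-H2 forms. As drawn, C2 now bears a formal negative charge and N8, with two hydrogens, a formal positive one. The hydrogen goes from one atom to its direct neighbour, so the reacting atoms C2, H2 and N8 close a ring of three atoms at the transition state.

How high is the barrier for such a shift, if nothing has yet been worked out for this molecule? One way to get a number is to look at related reactions with the same bond changes. What ties them together, and how many are counted?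

What makes these reactions one class: N8-H2 forms, and C2-H2 breaks; one reactant molecule; the data set of Grambow, Pattanaik and Green, computed anew at B3LYP-D3(BJ)/def2-SVP. Nothing else is shared by rule. The numbers of the class are counted over 52 of the reactions of this class from the data set of Grambow, Pattanaik and Green that we have computed anew, drawn by lot, each with a path of our own that joins its two ends.

Before the energies, the convention: the level is ωB97M-V/def2-TZVP//B3LYP-D3(BJ)/def2-SVP in the gas phase and the energies are given in electronic energy, unless something else is named; a barrier is counted from the minimum at the reactant end of the path. The anchor taken from this collection is a median barrier of the class of 75.6 kcal/mol in electronic energy above the minimum at the reactant end of the path. Toward the top of the spread stands a 90th-percentile barrier of the class of 88.1 kcal/mol.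

How good is a median as a stand-in for one particular molecule? Tested on its own reactions, the card shows a mean absolute error of 7.1 kcal/mol for the card's own estimate of the barrier in electronic energy (the median of the other members), each member left out in turn, and for 25% of the members the left-out estimate lies within two kcal/mol of the calculated barrier. For the cyano aziridine in hand, the class card's estimate of 75.7 kcal/mol for the barrier in electronic energy above the minimum at the reactant end of the path at ωB97M-V/def2-TZVP//B3LYP-D3(BJ)/def2-SVP in the gas phase, made without this reaction, came out 13.0 kcal/mol too high.

Now the reaction's own path. The saddle point for moving H2 from C2 to N8 lies at a barrier of 62.7 kcal/mol in electronic energy above the minimum at the reactant end of the path at ωB97M-V/def2-TZVP//B3LYP-D3(BJ)/def2-SVP in the gas phase. The charge-separated product comes with a reaction energy of 41.4 kcal/mol in electronic energy between the minima at the two ends of the path at ωB97M-V/def2-TZVP//B3LYP-D3(BJ)/def2-SVP in the gas phase. As for where along the path the saddle point lies, the transition state is central.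

Where is H2 at that point, between its old partner and its new one? The related reactions give a range to compare with. For the new bond the range runs from a 10th-percentile N8-H2 length of 1.14 Å at the transition states of the class to a 90th-percentile N8-H2 length of 1.27 Å. For the old bond the near end of the range is a 10th-percentile C2-H2 length of 1.35 Å. Applied to this molecule, the class card's estimate of 1.18 Å for N8-H2 at the transition state, made without this reaction, came out 0.03 Å too short, and the class card's estimate of 1.39 Å for C2-H2 at the transition state, made without this reaction, came out 0.04 Å too long. The optimised saddle point itself has 1.21 Å for N8-H2 and 1.35 Å for C2-H2 at the transition state.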